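`CC(=O)c1ccc([C:2]#[N+:9][CH-:3]/[CH:8]=[CH:10]\[CH3:4])cc1`

How far has H4 travelled on its way from C4 to C2 when this step reaches its transition state?

Here is the step as drawn: `CC(=O)c1ccc([C:2]#[N+:9][CH-:3]/[CH:8]=[CH:10]\[CH3:4])cc1>>CC(=O)c1ccc(/[CH:2]=[N:9]/[CH:3]=[CH:8]\[CH:10]=[CH2:4])cc1`.

As drawn, from left to right, this step is a [1,6] shift of hydrogen from a methyl group, cis to the dipole on the far carbon of the vinyl group, to the nitrile carbon of a C-vinyl nitrile ylide, giving a 2-azatriene.

Start on the left. C2 carries the benzene ring, with an acetyl group in the para position, and is triple-bonded to N9, which has the formal plus charge. C3 has the formal minus charge and is joined to N9 and to C8. C8 is double-bonded to C10, and C10 holds the methyl carbon C4, which owns H4.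

Now read across to the right. H4-C2 forms and H4-C4 breaks. C4-C10 rises to a double bond, C8-C3 rises to a double bond, and C10-C8 drops to a single bond. N9-C2 goes from triple to double. The ring and the acetyl group take no part in the drawn bond changes.

As a practical chemist, I want two things from the saddle point. Where does the hydrogen stand between C4 and C2? Has one of its two bonds got further along than the other?

By bond order is meant the Wiberg bond order in the IAO basis, by charge the IAO charge, at B3LYP-D3(BJ)/def2-SVP.

In the optimised structure the hydrogen stands with H4-C2 at 1.45 Å and H4-C4 at 1.29 Å at the transition state. For comparison, the starting structure has H4-C4 at 1.10 Å at the reactant end of the path, and the finished one has H4-C2 at 1.11 Å at the product end of the path. The two bonds to the hydrogen show a bond order of 0.37 for H4-C2 at the transition state and a bond order of 0.56 for H4-C4. H4-C2 has covered 40% of the way to its product bond order, and H4-C4 has covered 42% of the way to its product bond order. At the transition state, H4-C4 and H4-C2 are about equally far along. The two forming and breaking bonds have made 41% of their change in bond order on average at the transition state, and this is a central transition state.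

What is the rest of the chain doing at that point? The carbon backbone shows a bond order of 1.25 for C4-C10 at the transition state, a bond order of 1.29 for C8-C3 and a bond order of 1.57 for C10-C8. The two bonds at nitrogen show a bond order of 1.83 for N9-C2 and a bond order of 1.44 for C3-N9. Along the path the bonds change in one stage.

Does the hydrogen pick up much charge on the trip? H4 carries 0.13 e on H4 at the reactant end of the path and 0.12 e on H4 at the transition state.

That leaves the question any bench chemist asks next: how high is the climb, and where does the step end? For the energies, unless something else is named, an energy here is an electronic energy at B3LYP-D3(BJ)/def2-TZVP on geometries from B3LYP-D3(BJ)/def2-SVP in the gas phase and a barrier is counted from the minimum at the reactant end of the path.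

The step has a barrier that comes to 11.2 kcal/mol in electronic energy above the minimum at the reactant end of the path at B3LYP-D3(BJ)/def2-TZVP//B3LYP-D3(BJ)/def2-SVP in the gas phase.

It closes with a -20.1 kcal/mol reaction energy in electronic energy between the minima at the two ends of the path at B3LYP-D3(BJ)/def2-TZVP//B3LYP-D3(BJ)/def2-SVP in the gas phase.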